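`C[C:9]1(C)[O:7][CH:6]=[C:4]1c1c(F)c(F)c(F)c(F)c1F>>C[C:9](C)=[C:4](c1c(F)c(F)c(F)c(F)c1F)[CH:6]=[O:7]`

`C[C:9]1(C)[O:7][CH:6]=[C:4]1C(=O)C(F)(F)F>>C[C:9](C)=[C:4](C(=O)C(F)(F)F)[CH:6]=[O:7]`

The pair shown is made of two reactions of a single class: from left to right as drawn, a four-electron ring opening of a 2H-oxete each time.

The pentafluorophenyl member and the trifluoroacetyl member share one reacting frame, with the same atom labels in each. The left-hand side of each member holds a four-membered ring of one oxygen atom and three carbon atoms. Round that ring, O7 is bonded to C6, C6 carries one hydrogen atom and is double-bonded to C4, C4 is bonded to C9, and C9 carries two methyl groups and is bonded back to O7. The right-hand side of each member is an open-chain aldehyde, with C6 as its carbonyl carbon. Between the two sides, the O7-C9 bond breaks. O7-C6 rises to a double bond. C4-C9 rises to a double bond. C6-C4 drops to a single bond.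

The one group changed from one member to the other stands on C4. In the pentafluorophenyl member it is a pentafluorophenyl ring, bonded to C4 through a ring carbon; in the trifluoroacetyl member it is a trifluoroacetyl group, bonded to C4 through its carbonyl carbon. On the left-hand side, C4 is a ring atom; on the right-hand side, it is a carbon of the new alkene, bonded to the aldehyde carbon. On both sides, then, the changed group stands directly on an atom whose bonds change, with C6 and C9 as that atom's neighbours and O7 further off.

One definition serves both members: right-hand side less left-hand side, taken between the reactant and the product, each at its lowest located minimum; a difference of 1.0 kcal/mol or less is too close to call; above that, the lower reaction energy is the more negative or less positive one; the reaction energies compared are electronic ones, from the single level B3LYP-D3(BJ)/def2-SVP; the four numbers rest on the structures optimised in the gas phase. The pentafluorophenyl member has a reaction energy of -17.4 kcal/mol in the gas phase, the trifluoroacetyl member one of -13.3 kcal/mol: the pentafluorophenyl member is lower in reaction energy by 4.1 kcal/mol. The pentafluorophenyl member's reaction energy in a conductor-like polarizable continuum model of toluene amounts to -18.3 kcal/mol, the trifluoroacetyl member's to -13.4 kcal/mol; the two differ by 4.9 kcal/mol, with the pentafluorophenyl member the lower. On paper, the trifluoroacetyl member's reaction forwards and the pentafluorophenyl member's backwards add up to an exchange, whose energy is the trifluoroacetyl member's reaction energy less the pentafluorophenyl member's. Between the gas phase and the conductor-like model of toluene the shifts in reaction energy are -0.9 kcal/mol for the pentafluorophenyl member, -0.1 kcal/mol for the trifluoroacetyl member; that takes the difference from +4.1 kcal/mol to +4.9 kcal/mol: a change of 0.8 kcal/mol. For this class the count runs over 368 pairs, which draw on 264 reactions: one reaction energy shifts by 0.5 kcal/mol and a pair's difference by 0.3 kcal/mol (median sizes); in eight pairs out of ten the difference changes by 0.6 kcal/mol at most; ranking is possible in the gas phase for 303 pairs: in the conductor-like model of toluene the ranking comes out the same in 295, opposite in none, too close to call in 8; that count includes this pair. In the case of one more pair from this class, take the difference in the conductor-like model of toluene to be its value in the gas phase: within 0.6 kcal/mol of that value eight times out of ten; of the 303 ranked pairs the ranking survives in 295; single reaction energies are shifted more, but less than twice as much: 0.5 kcal/mol against 0.3 kcal/mol in the median; the counts compare one setting with the other and give no verdict on the continuum model. In this pair the difference changes by 0.8 kcal/mol, outside the rule's 0.6 kcal/mol; the pentafluorophenyl member stays the lower member, in the gas phase and in the conductor-like model of toluene.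

How often such an estimate holds was counted on some computed cases of the class; for further cases it may hold less often.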